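How close can somebody come to this transition state from the drawn structures alone?

Let us begin with what the forecaster had. It could see the structures and which bonds change, and it could see no energy, no length and no bond order from the calculation. The step it looked at is `C1CC([NH2+:9][BH3-:5])C1.C/[CH:7]=[N:4]/C>>C1CC([NH:9][BH2:5])C1.C[CH2:7][NH:4]C`. The step drawn here, read from left to right, is a transfer of two hydrogens from an amine borane to an imine. Partner A is `[BH3-:5][NH2+:9]C1CCC1`, which bears H5, B5, H9 and N9, and partner B is `C/[CH:7]=[N:4]/C`, which bears N4 and C7.

Read the drawing with me before we judge anything. In partner A, H5 sits on B5 and H9 sits on N9, and N9 also carries a four-membered ring. The drawing puts a positive charge on N9 and a negative charge on B5. In partner B, C7 and N4 share a double bond, and each of them bears a methyl group. Across the arrow, H9-N4 and H5-C7 form, H9-N9 and B5-H5 break, and C7-N4 drops to a single bond.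

Now let us follow the forecaster, and keep its reasoning apart from the calculation until it is complete. The forecaster reasoned that the step would have a large driving force. It argued that boron and nitrogen would gain a strong pi interaction in the product. It concluded that the transition state should lie toward the reactant side and would be early. The forecaster also reasoned that H5 would move ahead of H9. It thought that negative charge would first have to build on N4. It expected H9-N9 to be only slightly stretched, and it expected H9-N4 to be a long contact. The forecaster judged imines to be less reactive acceptors than carbonyls, and it expected a barrier that was not small.

Now for the calculation, one item at a time, beginning with the hydrogen on N9. The optimised structure starts with an H9-N9 distance of 1.05 Å at the reactant end of the path and has an H9-N9 distance of 1.27 Å at the transition state. The forecast of 1.10 Å for H9-N9 was 0.17 Å too short.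

Stay with H9 and look across to its new partner. The saddle point has an H9-N4 distance of 1.31 Å, and the path ends with an H9-N4 distance of 1.02 Å at the product end of the path. The blind forecast of 1.60 Å for H9-N4 at the transition state was 0.29 Å too long.

What about the other hydrogen? For H5, the saddle point shows a B5-H5 distance of 1.34 Å and an H5-C7 distance of 1.58 Å.

Lengths alone give no measure of progress, so we need one more tool. By bond order is meant the Wiberg bond order in the IAO basis, by charge the IAO charge, at B3LYP-D3(BJ)/def2-SVP. The saddle point carries an H9-N9 bond order of 0.46 at the transition state and an H9-N4 bond order of 0.43. At the transition state, H9-N9 and H9-N4 are about equally far along, and B5-H5 and H5-C7 are about equally far along at the transition state. Along the path the bonds change in one stage.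

Now step back and take the transition state as a whole. The four forming and breaking bonds have made 37% of their change in bond order on average at the transition state, and the calculation gives a synchronicity of 0.93 at the transition state. The forecast that H5 would move ahead of H9 does not hold: H9, already about midway between N9 and N4, is further along. The blind forecast that the transition state would be early holds: this is an early transition state.

That leaves the height of the climb. Energies are given in electronic energy with zero-point energy at B3LYP-D3(BJ)/def2-TZVP//B3LYP-D3(BJ)/def2-SVP in the gas phase, unless something else is named, and a barrier is counted from the complex of the two partners. The two ends of the path lie apart by a -15.6 kcal/mol reaction energy in electronic energy with zero-point energy between the minima at the two ends of the path at B3LYP-D3(BJ)/def2-TZVP//B3LYP-D3(BJ)/def2-SVP in the gas phase. Finally, the barrier from the complex, level by level: the barrier in electronic energy with zero-point energy above the complex of the two partners in the gas phase, always with the saddle point and the minima on both sides as optimised at B3LYP-D3(BJ)/def2-SVP, comes to 17.6 kcal/mol at B3LYP-D3(BJ)/def2-SVP, 19.7 kcal/mol at B3LYP-D3(BJ)/6-31G(d), 19.3 kcal/mol at ωB97X-D/def2-SVP, 21.3 kcal/mol at ωB97X-D/def2-TZVP and 19.4 kcal/mol at B3LYP-D3(BJ)/def2-TZVP. The blind forecast of 24.0 kcal/mol for the barrier in electronic energy with zero-point energy above the complex of the two partners at B3LYP-D3(BJ)/def2-TZVP//B3LYP-D3(BJ)/def2-SVP in the gas phase was 4.6 kcal/mol too high.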